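Can you take me through this reaction: what sits on which atom, and which bonds change?

A methyl group and a hydroxyl group share one corner of a small carbon ring, and that corner is where the step takes place: `O[C@@H]1C[C@:9]1([OH:6])[CH3:4]>>[CH4:4].O[C@@H]1C[C:9]1=[O:6]`. The steps of its class are taken from two public data sets and computed anew: those in which the same pattern of bonds between the same elements forms, breaks and changes in order.

The reactant is a ring of three carbons with hydroxyl groups on two neighbouring ring carbons. C9 is the ring carbon that holds the methyl carbon C4 and the oxygen O6, and O6 bears the hydrogen H6. C9 has no hydrogen of its own: its four bonds go to C4, to O6 and to its two ring neighbours. One of those neighbours is a methylene carbon. The other carries one hydrogen and the second hydroxyl group, which is unlabelled and stands outside the bonds that change. The bonds of the ring stand outside them too. C4 carries three hydrogens, and they stay on it.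

Now follow H6. It leaves O6 and passes to C4: O6-H6 breaks and C4-H6 forms. C4 also parts from the ring, as C4-C9 breaks, and C9-O6 rises to a double bond. At the saddle point the reacting atoms C4, H6, O6 and C9 form a ring of four atoms.

One product is methane, `[CH4:4]`, in which C4 bears the former H6 beside its other three hydrogens. The other is `[O:6]=[C:9]1C[C@H]1O`, where the new feature is the carbonyl group at C9. The carbon with the second hydroxyl group is drawn with a defined configuration on both sides of the arrow, whereas C9 has one on the reactant side alone.

Gas phase, electronic energies, barriers from the minimum at the reactant end of the path; the geometries come from B3LYP-D3(BJ)/def2-SVP. This step's barrier reads 94.3 kcal/mol at B3LYP/def2-SVP and 94.1 kcal/mol at B3LYP-D3(BJ)/def2-SVP, a move by -0.2 kcal/mol. The class's own record, 194 steps computed alike: a median move of 0.0 kcal/mol, eight of ten from -0.4 kcal/mol to +0.4 kcal/mol: this step lies inside that span. A small median move, 0.0 kcal/mol: what counts on a next step of this class computed alike is the allowance, 0.4 kcal/mol around the barrier at B3LYP/def2-SVP with the median added: it held in eight of ten or more of these steps. For this step the sum is 94.3 kcal/mol and the barrier at B3LYP-D3(BJ)/def2-SVP 94.1 kcal/mol: 0.2 kcal/mol apart, within the allowance; without the median added the miss is 0.2 kcal/mol; this step is one of the 194 steps counted.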